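`COC(=O)c1cs[c:1]([N:4]=[N+:8]=[N-:2])[n:7]1>>COC(=O)c1cs[c:1]2[n:4][n:8][n:2][n:7]12`

`FC(F)(F)c1cs[c:1]([N:4]=[N+:8]=[N-:2])[n:7]1>>FC(F)(F)c1cs[c:1]2[n:4][n:8][n:2][n:7]12`

The pair shown is made of two reactions of a single class: from left to right as drawn, an azide-tetrazole ring closure each time.

Both reactions have the same core: a thiazole ring of five atoms, made up of sulfur, C1, N7 and two ring carbons, with an azide chain of N4, N8 and N2 on C1. The left-hand side of each reaction is this single ring with its open chain of three nitrogen atoms, which carries a formal positive charge on N8 and a formal negative charge on N2. The right-hand side of each is a neutral fused bicycle. There the chain end N2 is bonded to the ring nitrogen N7, and a new five-membered ring of C1, N4, N8, N2 and N7 shares C1-N7 with the thiazole ring. N7-N2 is the one new bond in the drawing, and no bond of the left-hand side is gone; C1-N4 and N8-N2 are now bonds of the new ring. The one changed group is the methoxycarbonyl group in the methoxycarbonyl member and the trifluoromethyl group in the trifluoromethyl member. On both sides it stands on the ring carbon bonded to N7, next to an atom whose bonds change; that carbon is two bonds from C1.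

The reaction energies compared are electronic ones, from the single level B3LYP-D3(BJ)/def2-SVP; structures are not part of the comparison: reactants and products are the gas-phase ones in both media; a reaction energy is, for both members, the difference between the reactant and the product, each at its lowest located minimum, left-hand side subtracted from right-hand side; lower means further towards the negative; at 1.0 kcal/mol or less apart, two reaction energies are too close to call.

For the reaction energy in the gas phase the calculation returns 8.0 kcal/mol for the methoxycarbonyl member and 10.6 kcal/mol for the trifluoromethyl member, so that the methoxycarbonyl member lies 2.6 kcal/mol lower.

Taken in a conductor-like polarizable continuum model of acetonitrile, the reaction energy is 3.3 kcal/mol in the methoxycarbonyl member's case and 5.5 kcal/mol in the trifluoromethyl member's: a difference of 2.2 kcal/mol, and the methoxycarbonyl member lies lower.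

The trifluoromethyl member's reaction energy less the methoxycarbonyl member's equals the energy of an exchange on paper, in which the trifluoromethyl member's reaction runs forwards and the methoxycarbonyl member's backwards.

Putting the conductor-like model of acetonitrile in place of the gas phase shifts the methoxycarbonyl member's reaction energy by -4.7 kcal/mol and the trifluoromethyl member's by -5.1 kcal/mol; that takes the difference from +2.6 kcal/mol to +2.2 kcal/mol: a change of 0.4 kcal/mol.

For this class the count runs over 217 pairs, which draw on 176 reactions: the median shift of a reaction energy is 5.8 kcal/mol in size, the median change of a difference 0.4 kcal/mol; eight in ten differences change by 0.7 kcal/mol or less; of 57 pairs with a lower member in the gas phase, that member is still the lower in the conductor-like model of acetonitrile in 43, the other one in none, and the call is too close in 14; this pair is part of that count.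

Looking ahead to the next pair of this class, the difference in the gas phase is kept as the estimate in the conductor-like model of acetonitrile, with 0.7 kcal/mol either way covering eight cases out of ten; the ranking is kept in 43 of 57 ranked pairs; one reaction energy alone shifts by 5.8 kcal/mol in the median, at least double the 0.4 kcal/mol of a difference; the counts compare one setting with the other and give no verdict on the continuum model.

Carried over unchanged, this pair's difference would be off by 0.4 kcal/mol, within the 0.7 kcal/mol allowed; the ranking is the same both times: the methoxycarbonyl member lies lower in the gas phase and in the conductor-like model of acetonitrile.

How often such an estimate holds was counted on some computed cases of the class; for further cases it may hold less often.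

On the same geometries the more reliable ωB97M-V/def2-TZVP gives gas-phase reaction energies of +1.7 kcal/mol for the methoxycarbonyl member and +4.3 kcal/mol for the trifluoromethyl member. In acetonitrile that makes -3.0 kcal/mol for the methoxycarbonyl member, so the sign there depends on the level.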